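The bonds you have to make and break carry their atom labels in the reaction as drawn: `[BH3-:7][NH3+:8].C[C@H](c1ccccc1Cl)[CH:4]=[O:3]>>[BH2:7][NH2:8].C[C@H](c1ccccc1Cl)[CH2:4][OH:3]`. The step drawn here, read from left to right, is a transfer of two hydrogens from an amine borane to a carbonyl group.

What stands on the left? You have two molecules there. The amine borane `[BH3-:7][NH3+:8]` joins boron B7 to nitrogen N8, and it is drawn with a formal minus charge on B7 and a formal plus charge on N8. Its partner is the aldehyde `C[C@@H]([CH:4]=[O:3])c1ccccc1Cl`, whose carbonyl group joins C4 and O3. At C4 sits a chiral arylethyl group, its benzene ring carrying chlorine ortho to the chain.

And on the right? Again you have two molecules. One is `[BH2:7][NH2:8]`, drawn neutral, with two hydrogens on B7 and two on N8. The other is the primary alcohol `C[C@@H]([CH2:4][OH:3])c1ccccc1Cl`, with a hydroxyl group at O3 and a methylene carbon at C4.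

Which bonds are new on the product side? H8-O3 forms, and H7-C4 forms. Which are gone? H8-N8 breaks, and B7-H7 breaks. Where does each hydrogen come from, then? H8 is the one from nitrogen and ends on oxygen; H7 is the one from boron and ends on carbon. In the aldehyde's former carbonyl group, C4-O3 drops to a single bond.

A single level serves throughout, B3LYP-D3(BJ)/def2-SVP in the gas phase, for geometries and harmonic frequencies too; the class is one in which two molecules become two others; both reaction energies are differences between the separate, relaxed molecules of the two sides, product side less reactant side; 298.15 K, every species an ideal gas at 1 atm. The correction of this step is +2.6 kcal/mol: its reaction energy is -22.7 kcal/mol in electronic energy and -20.1 kcal/mol in free energy. By itself the entropy term is +0.9 kcal/mol: no molecule is gained or lost, so little free motion is traded for vibration or back; the rest of the correction, +1.7 kcal/mol, is zero-point energy and thermal enthalpy. Whatever the class, over 2,071 computed steps in which two molecules become two others, the largest with 23 non-hydrogen atoms, around a median of +1.9 kcal/mol, four in five of the corrections lie from +0.1 kcal/mol to +3.7 kcal/mol; a step of an unknown class can go by this: add 1.9 kcal/mol to its electronic reaction energy, give or take 1.8 kcal/mol. A step run backwards has the opposite correction, though, so that estimate holds only for steps like those counted. In this class by itself 296 steps are counted: a median correction of +2.2 kcal/mol, with four in five from +1.1 kcal/mol to +2.9 kcal/mol; the step told here stands inside that range. For a further step of the class: add 2.2 kcal/mol to its electronic reaction energy to obtain the one in free energy; margin 1.1 kcal/mol (how far that range reaches from its median); what the margin covers is the correction's spread, not the error of a reaction energy. Worked on this step, the rule by the count of molecules gives -20.8 kcal/mol; computed: -20.1 kcal/mol; 0.7 kcal/mol apart, inside the count's margin of 1.8 kcal/mol. With the class's median instead, -22.7 kcal/mol plus 2.2 kcal/mol makes -20.5 kcal/mol, 0.4 kcal/mol away from the computed -20.1 kcal/mol, inside the class's margin of 1.1 kcal/mol; on this step the class's rule is the closer of the two.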